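`C/[N+:3]([CH2-:8])=[CH:2]/[C:9](C)=[O:6].CO[C:10]#[CH:7]>>CO[C:10]1=[CH:7][C@H:2]([C:9](C)=[O:6])[N:3](C)[CH2:8]1`

`C/[N+:3]([CH2-:8])=[CH:2]/[C:9](C)=O.c1ccc([C:10]#[CH:7])nc1>>C[N:3]1[CH2:8][C:10](c2ccccn2)=[CH:7][C@@H:2]1[C:9](C)=O`

The two reactions drawn here belong to one class: read from left to right, each is a 1,3-dipolar cycloaddition of an azomethine ylide to an alkyne.

The same azomethine ylide reacts in the methoxy member and in the 2-pyridyl member. Its central nitrogen N3 carries a methyl group and a formal positive charge. One neighbour of N3, C8, is a methylene end with a formal negative charge; the other, C2, has one hydrogen, is joined to N3 by a double bond and bears an acetyl group, whose carbonyl carbon is C9. The partner in each reaction is a terminal alkyne, with the hydrogen on C7 and a substituent on C10. Two bonds form in each reaction, C2-C7 and C8-C10, and none breaks as drawn. The triple bond C7-C10 becomes a double bond, and the nitrogen-carbon double bond of the ylide becomes a single bond. The one change from member to member is the substituent on C10, an atom that takes a new bond. In the methoxy member the oxygen of a methoxy group is bonded to C10; in the 2-pyridyl member C10 is bonded to the ring carbon next to the nitrogen of a pyridine ring. Each product is a five-membered ring with one nitrogen and one carbon-carbon double bond. Its ring runs N3, C2, C7, C10, C8. N3 keeps its methyl group, C2 keeps its acetyl group and is a stereocentre, and C10 keeps the methoxy or 2-pyridyl group.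

Gaps of 1.0 kcal/mol or less are left uncalled; the energies at both levels rest on the geometries optimised at B3LYP-D3(BJ)/def2-SVP; every barrier below is an electronic energy in the gas phase; the two barriers have one kind of zero: the separated molecules.

The barriers at M06-2X/def2-TZVP are 6.3 kcal/mol for the methoxy member and 4.0 kcal/mol for the 2-pyridyl member: the two lie 2.3 kcal/mol apart, and the 2-pyridyl member has the lower barrier.

For the methoxy member the barrier at ωB97M-V/def2-TZVP is 5.7 kcal/mol, for the 2-pyridyl member it is 3.3 kcal/mol; the 2-pyridyl member's is the lower by 2.4 kcal/mol.

The change from M06-2X/def2-TZVP to ωB97M-V/def2-TZVP moves the methoxy member's barrier by -0.6 kcal/mol and the 2-pyridyl member's by -0.7 kcal/mol; with its sign, as the 2-pyridyl member's barrier less the methoxy member's, the gap reads -2.3 kcal/mol and then -2.4 kcal/mol: a move of 0.1 kcal/mol.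

For the 77 pairs counted in this class, which 77 reactions make up, barriers move by 0.6 kcal/mol in the median, gaps by 0.2 kcal/mol, each taken without its sign; in eight of ten pairs the gap moves by 0.3 kcal/mol at most; the order that is called at M06-2X/def2-TZVP, in 51 pairs, stands at ωB97M-V/def2-TZVP in 45, is turned round in none and is too close to call in 6; this pair is among those counted.

If a further pair of this class is in question, the gap at ωB97M-V/def2-TZVP is estimated as the gap at M06-2X/def2-TZVP, plus or minus 0.3 kcal/mol in eight cases of ten; a single barrier is another matter: its median move, 0.6 kcal/mol, is at least twice the gap's, 0.2 kcal/mol; these numbers leave aside how near either level comes to the truth.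

The gap of this pair moves by 0.1 kcal/mol, which lies within the 0.3 kcal/mol of eight in ten; the 2-pyridyl member has the lower barrier at M06-2X/def2-TZVP and at ωB97M-V/def2-TZVP alike: the order holds.

How often such an estimate holds was counted on some computed cases of the class; for further cases it may hold less often.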